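Question: how high is the barrier, how long is the forming bond and where on the path lies the transition state when `CC(C)=C/C(O)=N\O` closes to `CC1(C)C=C(O)N1O`?

The forecaster could see the two drawn structures, the list of bonds that change, the level and the medium. It could see no energy, no distance and no bond order from the calculation. With labels the step is `C[C:8](C)=[CH:2]/[C:9](O)=[N:1]\O>>C[C:8]1(C)[N:1](O)[C:9](O)=[CH:2]1`. The open chain runs N1, C9, C2, C8. N1 carries a hydroxyl group, C9 carries another, and C8 carries two methyl groups. C8-N1 forms, so the chain becomes a ring of four atoms. As drawn, C8-C2 drops to a single bond, C9-C2 rises to a double bond, and C9-N1 drops to a single bond. No bond breaks.

The forecaster reasoned that this is a thermal ring closure of a conjugated chain with four electrons. It reasoned that the two end atoms would have to twist so that their orbitals could overlap. The forecaster argued that the closure should be costly, since the chain would give up its conjugation and the small ring would be the poorer side in energy. To the forecaster the substituents would shift this cost only slightly in either direction. The forecaster therefore expected a high barrier. For the forming bond the forecaster thought that nitrogen at the terminus would make the distance at the transition state shorter than a closure between two carbon atoms would show. For the position on the path the forecaster reasoned that an energy-consuming closure should have a transition state that looks like the ring, and it thought that the twisting of the end atoms would be mostly done before the new bond is made.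

Now the calculation, beginning with geometry. The reacting atoms form a ring of four atoms at the saddle point, which is characterised by a single imaginary frequency of 487i cm-1. The optimised saddle point has a C8-N1 distance of 2.27 Å at the transition state, against a C8-N1 distance of 1.55 Å at the product end of the path. On this length, the blind forecast of 2.05 Å for C8-N1 at the transition state is 0.22 Å shorter than the calculated value.

The energies need a convention: barriers are counted from the minimum at the reactant end of the path; unless something else is named they are given in electronic energy, in the gas phase, at ωB97M-V/def2-TZVP//B3LYP-D3(BJ)/def2-SVP. The ring lies at a 21.3 kcal/mol reaction energy in electronic energy between the minima at the two ends of the path at ωB97M-V/def2-TZVP//B3LYP-D3(BJ)/def2-SVP in the gas phase. The climb to the saddle point comes out as a barrier of 64.2 kcal/mol in electronic energy above the minimum at the reactant end of the path at ωB97M-V/def2-TZVP//B3LYP-D3(BJ)/def2-SVP in the gas phase. The blind forecast of 45.0 kcal/mol for the barrier in electronic energy above the minimum at the reactant end of the path at ωB97M-V/def2-TZVP//B3LYP-D3(BJ)/def2-SVP in the gas phase lies 19.2 kcal/mol under the calculated value.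

What remains is how far the bonds have come at the saddle point. For this, the charges are IAO charges and the bond orders are of Wiberg's kind, in the IAO basis, at B3LYP-D3(BJ)/def2-SVP. The four changing bonds appear as C8-N1 with a bond order of 0.45 at the transition state, C8-C2 with a bond order of 1.23 and C9-C2 with a bond order of 1.54. The fourth is C9-N1 with a bond order of 1.22. In the calculation along the path the bonds change in one stage. For the new bond, C8-N1 has made 47% of its change in bond order at the transition state. As to the place of the saddle point on the path, the blind forecast that the transition state would be late does not hold: this is a central transition state.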